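Take nothing on trust and begin at the reactant end of the path, with the reaction as drawn: `C[C:2]([CH3:7])=[C:4](C)[C:8](c1cccc([N+](=O)[O-])c1)=[O:9]>>C[C:2](=[CH2:7])/[C:4](C)=[C:8](/c1cccc([N+](=O)[O-])c1)[OH:9]`. The step drawn here, read from left to right, is a [1,5] sigmatropic shift of hydrogen from a methyl group, cis to the carbonyl group, to the oxygen of an enone or enal, giving a dienol. Now the atoms, one by one.

In the reactant, C2 carries an unlabelled methyl group and the methyl carbon C7, and it is double-bonded to C4. C4 carries a further methyl group and C8. C8 is the carbonyl carbon, double-bonded to O9, and it also carries a benzene ring with a nitro group meta to C8. H7 is one of the three hydrogens on C7, and O9 carries no hydrogen.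

Now read the right-hand side of the arrow. The former H7 stands on O9 there, and C7 has two hydrogens left, a methylene end. Two bonds are marked by the drawing alone: H7-C7 breaks and H7-O9 forms. The skeleton between them changes too: C7-C2 rises to a double bond, C2-C4 drops to a single bond, C4-C8 rises to a double bond and C8-O9 drops to a single bond. The chain that links the two ends of the shift runs C7, C2, C4, C8, O9: five atoms. The ring with its nitro group and the two unlabelled methyl groups are drawn alike on both sides. All of that is drawing, and a drawing carries no energy.

Energies enter from here on: here the level is B3LYP-D3(BJ)/def2-SVP in the gas phase, energies are told in electronic energy and a barrier is measured from the minimum at the reactant end of the path, save where something else is named. Bond orders enter as well: bond orders are Wiberg bond orders in the IAO basis and charges are IAO charges.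

Take H7 itself: how far does it stand from O9, and how long is H7-C7? 8% into the stretch of the path in which the bonds change, the electronic energy at B3LYP-D3(BJ)/def2-SVP in the gas phase stands at 11.2 kcal/mol above the minimum at the reactant end of the path; H7-O9 is 1.80 Å long (bond order 0.05), H7-C7 is 1.10 Å long (0.87). Along the path the bonds change in one stage.

Where does the transition state lie? 45% of the stretch of the path in which the bonds change lies before the transition state. And judged by the bond orders of H7-C7 and H7-O9, what kind of transition state is it? The two forming and breaking bonds have made 53% of their change in bond order at the transition state, on average: by that measure (under 40% early, over 60% late) it is central; where it lies on the way, in per cent of the stretch, is another measure.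

How high does it stand? The calculation gives a barrier of 27.7 kcal/mol at B3LYP-D3(BJ)/def2-SVP in the gas phase, in electronic energy, above the minimum at the reactant end of the path. Beside it stands a barrier of 31.7 kcal/mol at ωB97M-V/def2-TZVP//B3LYP-D3(BJ)/def2-SVP in the gas phase, in electronic energy, above the minimum at the reactant end of the path.

Back to H7: how long are H7-O9 and H7-C7 further along the stretch? 51% into the stretch of the path in which the bonds change, the electronic energy at B3LYP-D3(BJ)/def2-SVP in the gas phase stands at 26.4 kcal/mol above the minimum at the reactant end of the path; H7-O9 is 1.14 Å long (bond order 0.53), H7-C7 is 1.46 Å long (0.32). At 51% of that stretch the path is not yet at its end: the energy there lies 15.6 kcal/mol above the minimum at the product end of the path. The calculation finds a reaction energy of 10.8 kcal/mol at B3LYP-D3(BJ)/def2-SVP in the gas phase, in electronic energy, between the minima at the two ends of the path.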